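`FC(F)(F)[C:4]#[N+:6][O-:9].CN(c1ccccc1)[C:7]#[N:3]`

Two bonds have to be made, C4-N3 and O9-C7, and no bond has to be broken outright, in this reaction: `FC(F)(F)[C:4]#[N+:6][O-:9].CN(c1ccccc1)[C:7]#[N:3]>>CN(c1ccccc1)[c:7]1[o:9][n:6][c:4](C(F)(F)F)[n:3]1`. The step drawn here, read from left to right, is a 1,3-dipolar cycloaddition of a nitrile oxide to a nitrile.

What are the two molecules? On the left stands the nitrile oxide, `[O-:9][N+:6]#[C:4]C(F)(F)F`, with three reacting atoms in a chain: C4, N6 and O9. C4 is joined to N6 by a triple bond, N6 carries the formal plus charge, and O9, bonded to N6 alone, carries the formal minus charge. What else sits on that chain? C4 bears a trifluoromethyl group, and you will find nothing further on N6 or O9. The partner is the nitrile `CN([C:7]#[N:3])c1ccccc1`, and its reacting atoms are the two ends of a triple bond, C7 and N3. N3 is terminal, bonded to C7 alone. C7 bears a nitrogen that stays outside the changing bonds, and that nitrogen carries a methyl group and a phenyl ring.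

Which end meets which? C4 takes N3 and O9 takes C7, so each end of the chain finds one end of the nitrile. And what becomes of the two triple bonds? C4-N6 starts as a triple bond and ends as a bond inside a ring, and the same goes for N3-C7. Now look at the right-hand side, `CN(c1ccccc1)c1nc(C(F)(F)F)no1`: what is new in it is a ring of five atoms, closed by the two new bonds, and the drawing carries no formal charges any more.

The geometries come from B3LYP-D3(BJ)/def2-SVP; the barriers, electronic energies in the gas phase, count from the separated molecules. From B3LYP/def2-SVP to B3LYP-D3(BJ)/def2-SVP this step's barrier goes from 12.7 kcal/mol to 8.1 kcal/mol: by -4.6 kcal/mol. The 63 steps of its class computed alike show -4.9 kcal/mol in the median for that change, eight of ten between -5.7 kcal/mol and -4.2 kcal/mol: this step lies inside that span. What to allow for on a next step of this class computed alike: 0.8 kcal/mol around the barrier at B3LYP/def2-SVP with the class's median added, as in eight of ten or more of these steps. This step's own sum, 7.8 kcal/mol, misses its barrier at B3LYP-D3(BJ)/def2-SVP by 0.3 kcal/mol: within the allowance; with nothing added the two barriers lie 4.6 kcal/mol apart; this step is one of the 63 steps counted.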